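`[O:8]=[N:5][C:1](=[CH2:9])[NH2:7]`

A: Start with the bonds. N7-N5 forms and C1-N7 breaks. The amino group leaves the carbon and lands on the neighbouring nitrogen.

B: Show me the two ends as drawn.

A: The reactant is `[O:8]=[N:5][C:1](=[CH2:9])[NH2:7]`. C1 carries the methylene end C9, the amino nitrogen N7 and the nitroso nitrogen N5. The product is `[O-:8][N+:5](=[C:1]=[CH2:9])[NH2:7]`. There N5 holds N7, O8 and C1, with a formal positive charge on N5 and a formal negative charge on O8.

B: And the bonds around them?

A: N5-O8 drops to a single bond, and C1-N5 rises to a double bond. In the product C1 is doubly bonded to N5 and to C9.

B: What do the reacting atoms look like at the saddle point?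

A: C1, N5 and N7 form a three-membered ring there. N5-O8 changes too, and it lies outside that ring.

B: Then the open questions are these. How high is the barrier for such a shift of the amino group? And how does the number differ when the energy is taken at other levels on the same set of optimised structures?

A: The convention comes before any number: the level is B3LYP-D3(BJ)/def2-SVP in the gas phase and the energies are given in electronic energy, unless something else is named; a barrier is counted from the minimum at the reactant end of the path. The saddle point and the minima on both sides were optimised at that level, and every other level is a single point on those structures.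

B: Take the shifts one level after another. What happens without the dispersion term?

A: In the calculation, set against B3LYP-D3(BJ)/def2-SVP, B3LYP/def2-SVP//B3LYP-D3(BJ)/def2-SVP moves the barrier, counted from the minimum at the reactant end of the path, by 0.4 kcal/mol, which counts as about the same, both in electronic energy in the gas phase.

B: Next level.

A: Here set against B3LYP-D3(BJ)/def2-SVP, M06-2X/def2-TZVP//B3LYP-D3(BJ)/def2-SVP raises the barrier, counted from the minimum at the reactant end of the path, by 5.2 kcal/mol, both in electronic energy in the gas phase.

B: And the remaining one?

A: For that one, set against B3LYP-D3(BJ)/def2-SVP, ωB97M-V/def2-TZVP//B3LYP-D3(BJ)/def2-SVP raises the barrier, counted from the minimum at the reactant end of the path, by 4.2 kcal/mol, both in electronic energy in the gas phase.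

B: Now the reaction energy, at the level of the optimisation.

A: The computed path shows a reaction energy in electronic energy between the minima at the two ends of the path at B3LYP-D3(BJ)/def2-SVP in the gas phase that comes to 45.1 kcal/mol.

B: Then the barriers themselves, in the same order of levels.

A: As computed, on the geometries optimised at B3LYP-D3(BJ)/def2-SVP, the saddle point's and those of the minima on both sides, the barrier in electronic energy above the minimum at the reactant end of the path in the gas phase comes to 88.8 kcal/mol at B3LYP-D3(BJ)/def2-SVP, 88.4 kcal/mol at B3LYP/def2-SVP, 94.0 kcal/mol at M06-2X/def2-TZVP and 93.0 kcal/mol at ωB97M-V/def2-TZVP.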